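`C/[CH:7]=[C:1](\O)[NH:9][CH:8]=O`

C8-C7 has to be made and N9-C8 broken in `C/[CH:7]=[C:1](\O)[NH:9][CH:8]=O>>[H]/[N:9]=[C:1](\O)[CH:7](C)[CH:8]=O`: what happens at each reacting atom in this step?

In this step a carbon-carbon bond forms, a carbon-nitrogen bond breaks, a carbon-nitrogen single bond becomes a double bond and a carbon-carbon double bond becomes a single bond; the steps of its class, steps that start from one molecule, taken from two public data sets and computed anew, all share this pattern of bonds between the same elements. The sorting looks at the changing bonds and at which of them share an atom, at nothing beyond in the molecule; the members hold up to 10 non-hydrogen atoms.

The reactant is one open-chain molecule, and its four reacting atoms stand in a chain in the order C7, C1, N9, C8. C7 carries a methyl group and one hydrogen and is joined to C1 by a carbon-carbon double bond. C1 carries a hydroxyl group and is joined to N9 by a single bond. N9 carries one hydrogen and belongs to a formamide unit: its other neighbour is the formyl carbon C8, which holds one hydrogen and a doubly bonded oxygen. The answer for the nitrogen end of the chain is that N9-C8 breaks and N9-C1 rises to a double bond. The answer for the carbon end is that C8-C7 forms and C1-C7 drops to a single bond. At the saddle point C7, C1, N9 and C8 form a ring of four atoms. The product is an open chain with the new bond C8-C7 and the new double bond N9-C1: the formyl group now stands on C7, which also bears the methyl group and a hydrogen, and N9 bears one hydrogen and no carbon beyond C1.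

In this class one molecule passes through the saddle point; level, geometries and harmonic frequencies: B3LYP-D3(BJ)/def2-SVP; an ideal gas, 298.15 K, 1 atm; barriers count from the minimum at the reactant end of the path. From electronic to Gibbs free energy a barrier adds three changes: zero-point energy, thermal enthalpy, and entropy times minus the temperature. The electronic barrier of this step, 47.4 kcal/mol, becomes 46.7 kcal/mol in free energy: the correction amounts to -0.7 kcal/mol. Counted over 194 of the class's steps, the correction has a median of -1.7 kcal/mol; the middle four fifths reach from -3.4 kcal/mol to -0.6 kcal/mol; the step told here lies inside that range. On a further step of the class take 1.7 kcal/mol off the electronic barrier and keep a margin of 1.7 kcal/mol: that held in at least four of five counted steps. What the median correction gives here, 45.7 kcal/mol, misses the computed 46.7 kcal/mol by 1.0 kcal/mol: inside the margin.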